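The question is which molecules stand on each side of this step and which bonds it makes and breaks. The step is drawn as `C[C:7]1=[CH:12][CH2:11][CH2:5][CH:9]=[C:8]1c1ccncc1.[CH:2]#[CH:6]>>C[c:7]1[cH:12][cH:11][cH:5][cH:9][c:8]1-c1ccncc1.[CH2:2]=[CH2:6]`, and the reacting hydrogens H11 and H5 sit on C11 and C5, two neighbouring ring carbons; next to C11 stands C12 and next to C5 stands C9, each a ring carbon bearing one hydrogen. As drawn, from left to right, this step is a transfer of two hydrogens from a cyclohexadiene to an alkyne, drawn as one step. The cyclohexadiene is a six-membered carbon ring with a methyl group on C7 and a pyridine ring on C8, the pyridine bonded through its carbon para to the ring nitrogen. C7 and C8 are bonded to each other, and each also carries a ring double bond: C7-C12 at one and C9-C8 at the other. The alkyne is acetylene, with one hydrogen on C2, one on C6 and the triple bond C2-C6 between them. The right side holds a biaryl, in which the carbon ring of the cyclohexadiene is a benzene ring with the methyl group and the pyridine ring on neighbouring carbons, and ethylene, in which C2-C6 is a double bond. H11 passes from C11 to C2 and H5 from C5 to C6: H11-C2 and H5-C6 form, H11-C11 and C5-H5 break. C11 and C5 each carry two hydrogens on the left and one on the right; C2 and C6 each carry one on the left and two on the right. C11-C12, C11-C5, C5-C9 and C8-C7 gain double-bond character in the benzene ring; C7-C12 and C9-C8 are ring bonds of it too, drawn double on the left. Reaction energies are differences between the separate, relaxed molecules of the two sides; electronic energies in the gas phase are used throughout; the geometries come from B3LYP-D3(BJ)/def2-SVP and stay the same at both levels. For this step the calculation gives a reaction energy of -49.5 kcal/mol at M06-2X/def2-TZVP and of -49.6 kcal/mol at ωB97M-V/def2-TZVP, a shift of -0.1 kcal/mol. Over 46 counted steps of this class, the shift has its median at -0.8 kcal/mol; -1.2 kcal/mol to -0.2 kcal/mol holds eight of ten; among those counted, this step lies over that span. With a further step of this class in hand, the class's rule gives that step's reaction energy at ωB97M-V/def2-TZVP as the one at M06-2X/def2-TZVP less 0.8 kcal/mol, with a margin of 0.6 kcal/mol, as far as that span reaches from the median; it is the shift's spread that the margin measures: how near either level comes to the true value is another matter; a margin of more than half the median (0.6 kcal/mol on 0.8 kcal/mol) leaves the sign of the shift settled in eight cases of ten and its size open between -1.2 kcal/mol and -0.2 kcal/mol: what carries over is which way, not how far. On this step: -49.5 kcal/mol less 0.8 kcal/mol gives -50.3 kcal/mol, against -49.6 kcal/mol at ωB97M-V/def2-TZVP; the two values lie 0.7 kcal/mol apart, outside the margin; if the 0.8 kcal/mol is left out, the gap comes to 0.1 kcal/mol, which is less: this step fares better without the rule.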